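`CC(=O)[C:6](C)=[N+:5]=[N-:9].C/[N:3]=[CH:4]/CCC#N`

Let us read the board from the left. C6 carries a methyl group and a carbonyl group that bears a further methyl group, and C6 is joined to N5, with N9 at the outer end of the diazo unit. In the other partner, C4 is the imine carbon: it holds one hydrogen and a chain of two methylene groups that ends in a cyano group, while N3 carries a methyl group. The reaction as drawn is `CC(=O)[C:6](C)=[N+:5]=[N-:9].C/[N:3]=[CH:4]/CCC#N>>CC(=O)[C@@:6]1(C)[N:5]=[N:9][N:3](C)[C@H:4]1CCC#N`.

The step drawn here, read from left to right, is a 1,3-dipolar cycloaddition of a diazo compound to an imine.

The labels tell us which atoms are joined on the right: C6 to C4 and N9 to N3, so carbon binds carbon and nitrogen binds nitrogen. Two bonds form, C6-C4 and N9-N3. The molecule on the right holds a ring of five atoms, running C6, N5, N9, N3, C4. C6-N5 drops to a single bond, and so does C4-N3. On the left, N5 has the formal plus charge and N9 the formal minus charge; on the right, the drawing shows no formal charge. The carbonyl group on C6 and the cyano group at the tail of the chain appear on both sides as they stand.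

Now we follow the path, and we need our conventions on the board. For what comes next, the level is B3LYP-D3(BJ)/def2-SVP in the gas phase, the energies are given in electronic energy and a barrier is counted from the complex of the two partners, unless something else is named. The bond orders are of Wiberg's kind, in the IAO basis.

What separates C6 from C4, and N9 from N3, near the start of the stretch? At 1% of the stretch of the path in which the bonds change, the electronic energy at B3LYP-D3(BJ)/def2-SVP in the gas phase is 14.0 kcal/mol above the complex of the two partners, with C6-C4 at 2.58 Å (bond order 0.06), N9-N3 at 2.53 Å (0.04).

Where does the transition state lie? The transition state lies at 45% of the stretch of the path in which the bonds change.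

How high is that climb? The calculation gives a barrier that comes to 28.2 kcal/mol in electronic energy above the complex of the two partners at B3LYP-D3(BJ)/def2-SVP in the gas phase. Beside it stands a barrier that comes to 28.0 kcal/mol in electronic energy above the complex of the two partners at ωB97M-V/def2-TZVP//B3LYP-D3(BJ)/def2-SVP in the gas phase.

How far have the two forming bonds come at that saddle point? At the transition state the two forming bonds stand, on average, at 41% of their change in bond order; under 40% counts as early and over 60% as late, so it is central; the per cent of the stretch measures something else, the place on the way. At the transition state the reacting atoms form a ring of five atoms, and the shape is s-trans: the carbonyl group on C6 has its oxygen on the side of its bond to C6 away from the double bond C6-N5. Along the path the bonds change in one stage.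

Which lengths do C6-C4 and N9-N3 reach near the close of the stretch? At 98% of the stretch of the path in which the bonds change, the electronic energy at B3LYP-D3(BJ)/def2-SVP in the gas phase is 0.5 kcal/mol below the complex of the two partners, with C6-C4 at 1.59 Å (bond order 0.93), N9-N3 at 1.46 Å (1.03). At 98% of that stretch the path is not yet at its end: the energy there lies 8.2 kcal/mol above the minimum at the product end of the path. The path as a whole has a -8.7 kcal/mol reaction energy in electronic energy between the minima at the two ends of the path at B3LYP-D3(BJ)/def2-SVP in the gas phase.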